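We begin at the reactant end of the path, before any bond has started to change, with the reaction as drawn: `COc1ccccc1C[CH2:6][C:8](=O)[CH:4]=[N+:5]=[N-:3]>>COc1ccccc1C[CH2:6][CH:4]=[C:8]=O.[N:5]#[N:3]`. As drawn, from left to right, this step is a Wolff rearrangement.

The reactant end is a single molecule, the diazo ketone `COc1ccccc1C[CH2:6][C:8](=O)[CH:4]=[N+:5]=[N-:3]`. Read from its left, it opens with a methoxy group on a six-membered benzene ring. The ring carbon next to the one bearing the methoxy group carries a chain that starts with an unlabelled methylene group and continues to a second methylene group, C6. C6 is bonded to the carbonyl carbon C8, which bears a doubly bonded oxygen. C8 is bonded in turn to C4, the diazo carbon, which bears one hydrogen. C4 is doubly bonded to N5, which has the formal positive charge, and N5 is doubly bonded to the terminal N3, which has the formal negative charge.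

The product end holds two molecules: the ketene `COc1ccccc1C[CH2:6][CH:4]=[C:8]=O` and the nitrogen molecule `[N:5]#[N:3]`. This account reads the drawn structures alone. Between the two ends, one bond forms and two break. The new bond is C6-C4, and it joins the methylene carbon to the diazo carbon. C6-C8 breaks, and the chain moves from the carbonyl carbon to its neighbour. C4-N5 breaks as well, and the N5 and N3 pair leaves as the nitrogen molecule. C8-C4, a single bond in the reactant, rises to a double bond. N5-N3, drawn double in the reactant, is the triple bond of the nitrogen molecule at the product end.

At the reacting atoms, the drawn groups are few. C8 keeps its oxygen and, in the ketene, is bonded to that oxygen and to C4 alone. C4 keeps its hydrogen and, in the ketene, bears the chain through C6. C6 keeps its two hydrogens and the unlabelled methylene group. The methoxy-bearing ring stands outside the reacting atoms: the ring carbon that carries the chain is two bonds from C6.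

Energies are electronic, at B3LYP-D3(BJ)/def2-SVP in the gas phase, counted from the minimum at the reactant end of the path; how far a bond has come means the share made of its change in Wiberg bond order between the path's two ends. The step has a barrier of 43.6 kcal/mol and a reaction energy of -22.5 kcal/mol. The saddle point in numbers: C6-C4 2.22 Å (bond order 0.18), C6-C8 1.60 Å (bond order 0.79) and C4-N5 2.11 Å (bond order 0.25). At the saddle point the three forming and breaking bonds have come 39% of their way on the mean; its class, 96 steps computed alike, has a median of 40%, with eight of ten from 39% to 41%: this step lies at the lower edge of that span, within a point of its end. Up to a reaction energy of -23.2 kcal/mol, their median, these steps make up the more downhill half, with saddle points at a median of 40%; the other half at 40%: within a point of each other: in this class the two halves do not part; this step is of the less downhill half. Beside two other classes computed alike, from the most downhill on, each with its median reaction energy and the median of how far the bonds have come at its saddle points: 205 steps of the kind a Curtius rearrangement: -47.6 kcal/mol, 34%; this step's own class, 96 steps: -23.2 kcal/mol, 40%; 108 steps of the kind a retro-Diels-Alder loss of an alkene from a bicyclooctadiene to an arene: -5.2 kcal/mol, 51%. A next step of this step's class has one point to allow for around the class's median: eight of ten or more of its steps keep within that. With the geometries unchanged, a better level, ωB97M-V/def2-TZVP, gives this step a barrier of 35.0 kcal/mol and a reaction energy of -32.9 kcal/mol. At ωB97M-V/def2-TZVP the median reaction energy for this step's class would be about -33 kcal/mol in place of -23.2 kcal/mol. At ωB97M-V/def2-TZVP the median reaction energy for the Curtius rearrangement would be about -56 kcal/mol in place of -47.6 kcal/mol.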